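Groups at the reacting atoms, as drawn in `CC(C)C[C:9]([C:6](C)=[O:1])=[C:4]=[O:2].CO[C:5]#[CH:8]>>CO[c:5]1[o:1][c:6](C)[c:9](CC(C)C)[c:4](=[O:2])[cH:8]1`: on the ketene side C9 carries an isobutyl chain and C6 carries a methyl group, and on the alkyne side C5 carries a methoxy group and C8 carries one hydrogen. As drawn, from left to right, this step is a [4+2] cycloaddition of an alpha-oxoketene with an alkyne to a 4H-pyran-4-one.

Reading the ketene partner `C[C:6](=[O:1])[C:9](=[C:4]=[O:2])CC(C)C` properly: C9 is double-bonded to C4, and C4 is double-bonded to O2. C9 is also single-bonded to C6, the carbonyl carbon of an acetyl group, with O1 as its oxygen. The chain O1, C6, C9, C4 is the four-atom part of this step. The alkyne `[CH:8]#[C:5]OC` supplies the other two atoms, C5 and C8, joined by a triple bond. Its two ends differ: methoxy on one, hydrogen on the other.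

Two bonds form. O1-C5 is a new bond, from the acetyl oxygen to the alkyne carbon with the methoxy group. C4-C8 is a new bond, from the central ketene carbon to the alkyne carbon with the hydrogen. Inside the chain, C6-C9 rises to a double bond, while O1-C6 and C9-C4 each drop to a single bond. C5-C8 drops to a double bond. Nothing leaves: every atom of both reactants ends up in the product.

The product `CO[c:5]1[cH:8][c:4](=[O:2])[c:9](CC(C)C)[c:6](C)[o:1]1` is a six-membered ring with one oxygen in it. Now O1 is that ring oxygen, C5 bears the methoxy group, C8 its hydrogen, C4 the carbonyl oxygen O2, C9 the isobutyl chain and C6 the methyl group.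

The geometries come from B3LYP-D3(BJ)/def2-SVP; the barriers, electronic energies in the gas phase, count from the separated molecules. -5.5 kcal/mol: by so much this step's barrier moves from B3LYP/def2-SVP, 12.7 kcal/mol, to B3LYP-D3(BJ)/def2-SVP, 7.2 kcal/mol. For that change the class's median is -5.9 kcal/mol over 47 steps computed alike; eight of ten lie between -7.9 kcal/mol and -5.5 kcal/mol; this step lies at the upper edge of that span. In eight of ten or more of these steps the class's median, added to the barrier at B3LYP/def2-SVP, gave the barrier at B3LYP-D3(BJ)/def2-SVP to within 2.0 kcal/mol: on a next step of the class computed alike allow for that much. On this step itself 12.7 kcal/mol with the median added gives 6.8 kcal/mol, 0.4 kcal/mol from the 7.2 kcal/mol at B3LYP-D3(BJ)/def2-SVP: within that allowance.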